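`FC(F)(F)[C:8]#[N+:7][O-:2].CN(C)/[CH:5]=[CH:6]/C#N`

A trifluoromethyl group sits on C8, a dimethylamino group on C5 and a cyano group on C6 in the step `FC(F)(F)[C:8]#[N+:7][O-:2].CN(C)/[CH:5]=[CH:6]/C#N>>CN(C)[C@H:5]1[C:8](C(F)(F)F)=[N:7][O:2][C@@H:6]1C#N`.

The step drawn here, read from left to right, is a 1,3-dipolar cycloaddition of a nitrile oxide to an alkene.

On the left stand two separate molecules. The nitrile oxide `[O-:2][N+:7]#[C:8]C(F)(F)F` is an unbranched chain of C8, N7 and O2 with the trifluoromethyl group at its carbon end; N7 bears a formal plus charge, O2 bears a formal minus charge, and C8-N7 is drawn as a triple bond. The alkene `CN(C)/[CH:5]=[CH:6]/C#N` has C5 and C6 joined by a double bond, each with one hydrogen, and its dimethylamino and cyano groups are drawn trans across that bond. On the right stands one molecule, `CN(C)[C@H:5]1[C:8](C(F)(F)F)=[N:7][O:2][C@@H:6]1C#N`. Two bonds are new there: C8-C5 forms between the nitrile oxide carbon and the alkene carbon with the amino group, and O2-C6 forms between the oxygen and the alkene carbon with the cyano group. C5-C6 drops to a single bond, and C8-N7 is a double bond on this side. The new ring has five atoms, and the formal charges are gone. C5 and C6 are stereocentres, each drawn with a defined configuration.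

Only the level of the energy changes: the geometries are those of B3LYP-D3(BJ)/def2-SVP; the energies are electronic, in the gas phase; a reaction energy is the difference between the separate, relaxed molecules of the two sides. The reaction energy of this step is -21.7 kcal/mol at B3LYP/def2-SVP, -29.9 kcal/mol at B3LYP-D3(BJ)/def2-SVP: a shift of -8.2 kcal/mol. Among the 1,539 steps counted for this class, the shift has a median of -7.3 kcal/mol, eight of ten from -8.8 kcal/mol to -5.9 kcal/mol; this step is among those counted and lies inside that span. As to a further step of the class, take 7.3 kcal/mol off its reaction energy at B3LYP/def2-SVP to estimate the one at B3LYP-D3(BJ)/def2-SVP, usually to within 1.5 kcal/mol, that span's farthest reach from its median; that margin is on the change of level alone. For this step the rule yields -21.7 kcal/mol less 7.3 kcal/mol, that is -29.0 kcal/mol, where B3LYP-D3(BJ)/def2-SVP gives -29.9 kcal/mol; the difference, 0.9 kcal/mol, is inside the margin.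

How often such an estimate holds was counted on some computed cases of the class; for further cases it may hold less often.

With the geometries unchanged, a better level, ωB97M-V/def2-TZVP, gives this step a reaction energy of -38.9 kcal/mol.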